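Which groups sit on or next to the reacting atoms of `O=c1o[cH:6][cH:5][cH:3][c:8]1C(F)(F)F.C1CC1[C:7]#[CH:1]>>O=C1O[C@H:6]2[CH:5]=[CH:3][C@:8]1(C(F)(F)F)[CH:1]=[C:7]2C1CC1`?

As drawn, from left to right, this step is a Diels-Alder reaction of a 2-pyrone with an alkyne.

The pyrone is a six-membered ring of five carbons and one oxygen, and the ring carbon between that oxygen and C8 is a carbonyl carbon. C8 carries the trifluoromethyl group and stands next to the carbonyl carbon. C6 carries a hydrogen and is bonded to the ring oxygen. In the alkyne, C7 carries the cyclopropyl group and C1 carries a hydrogen.

What is the product? It is a single bicyclic lactone with C6 and C8 as its bridgeheads. Three bridges of two atoms each join them: the ring oxygen with the carbonyl carbon, C5 with C3, and C7 with C1. C8 has four carbon neighbours: the carbonyl carbon, C3, C1 and the carbon of the trifluoromethyl group. C6 has the ring oxygen, C5, C7 and a hydrogen.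

Which bonds are new? Two bonds form, C8-C1 and C6-C7. The carbon with the trifluoromethyl group is joined to the alkyne carbon with the hydrogen, and C6 is joined to the alkyne carbon with the cyclopropyl group.

Which bonds are gone? No bond breaks as drawn. Written with alternating bonds, the pyrone has double bonds at C8-C3 and C5-C6 and a single bond at C3-C5. C8-C3 and C5-C6 drop to single bonds, and C3-C5 rises to a double bond. C1-C7, a triple bond in the alkyne, is a double bond in the product.

The energies are electronic, in the gas phase; one set of geometries, optimised at B3LYP-D3(BJ)/def2-SVP, serves both levels; reaction energies are differences between the separate, relaxed molecules of the two sides. The reaction energy of this step is -35.5 kcal/mol at M06-2X/def2-TZVP, -40.3 kcal/mol at ωB97M-V/def2-TZVP; the shift is -4.8 kcal/mol. Within the class, over 389 counted steps, the median shift is -4.9 kcal/mol and eight of ten fall between -5.9 kcal/mol and -4.3 kcal/mol; this step, one of those counted, lies inside that span. With a further step of this class in hand, its reaction energy at M06-2X/def2-TZVP less 4.9 kcal/mol stands for the one at ωB97M-V/def2-TZVP, allowing 1.0 kcal/mol, that span's farthest reach from its median; it is the shift's spread that the margin measures: how near either level comes to the true value is another matter. Worked on this step, -35.5 kcal/mol less 4.9 kcal/mol makes -40.4 kcal/mol, where ωB97M-V/def2-TZVP gives -40.3 kcal/mol; the difference, 0.1 kcal/mol, is inside the margin.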